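`C[Si](C)(C)C[C:9](=O)[O:8]/[CH:7]=[CH:5]\[CH:6]=[N:4]\C>>C[Si](C)(C)C[C:9](=O)[N:4](C)/[CH:6]=[CH:5]\[CH:7]=[O:8]`

`C/[N:4]=[CH:6]/[CH:5]=[CH:7]\[O:8][C:9](=O)c1ccc(C(F)(F)F)cc1>>C[N:4](/[CH:6]=[CH:5]\[CH:7]=[O:8])[C:9](=O)c1ccc(C(F)(F)F)cc1`

The pair shown is made of two reactions of a single class: from left to right as drawn, a 1,5-shift of an acyl group from oxygen to nitrogen each time.

The single change between the two structures is the group on C9: a (trimethylsilyl)methyl group in the (trimethylsilyl)methyl member, a 4-(trifluoromethyl)phenyl group in the 4-(trifluoromethyl)phenyl member. Each left-hand side is an open chain with an imine at one end and an ester at the other: N4 bears a methyl group and is double-bonded to C6, C6 is joined to C5, C5 is double-bonded to C7, and C7 carries O8, the ester oxygen that links the chain to the carbonyl carbon C9. Each right-hand side holds an amide and an aldehyde: N4 bears the methyl group, C6 and C9, and C7 with O8 makes up the aldehyde group that ends the chain. In both reactions N4-C9 forms and O8-C9 breaks. Along the chain, N4-C6 drops to a single bond, C6-C5 rises to a double bond, C5-C7 drops to a single bond and C7-O8 rises to a double bond. The changed group stands directly on C9, an atom whose bonds change, on both sides of each reaction; C9 separates it from O8 on the left-hand side and from N4 on the right-hand side. In the (trimethylsilyl)methyl member a methylene carbon is bound to C9, and the silicon atom with its three methyl groups stands one bond beyond that carbon. In the 4-(trifluoromethyl)phenyl member a ring carbon is bound to C9, and the trifluoromethyl group stands on the ring carbon opposite.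

Lower means more negative or less positive, and a lower member is named only where the two differ by more than 1.0 kcal/mol; what is compared throughout is the electronic reaction energy at B3LYP-D3(BJ)/def2-SVP; the same structures, those optimised in the gas phase, are used in both media; both reaction energies are defined alike: the difference between the reactant and the product, each at its lowest located minimum, with the left-hand side subtracted.

The reaction energies in the gas phase are -6.1 kcal/mol (the (trimethylsilyl)methyl member) and -6.2 kcal/mol (the 4-(trifluoromethyl)phenyl member); the two differ by 0.1 kcal/mol: too close to call.

For the reaction energy in a conductor-like polarizable continuum model of acetonitrile the calculation returns -9.7 kcal/mol for the (trimethylsilyl)methyl member and -7.7 kcal/mol for the 4-(trifluoromethyl)phenyl member; the two differ by 2.0 kcal/mol, with the (trimethylsilyl)methyl member the lower.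

Run the 4-(trifluoromethyl)phenyl member's reaction forwards and the (trimethylsilyl)methyl member's backwards, on paper: the energy of that exchange is the 4-(trifluoromethyl)phenyl member's reaction energy less the (trimethylsilyl)methyl member's.

Between the gas phase and the conductor-like model of acetonitrile the shifts in reaction energy are -3.6 kcal/mol for the (trimethylsilyl)methyl member, -1.5 kcal/mol for the 4-(trifluoromethyl)phenyl member; that takes the difference from -0.1 kcal/mol to +2.0 kcal/mol: a change of 2.1 kcal/mol.

From 147 reactions of this class 168 pairs were formed and counted: the median shift of a reaction energy is 2.0 kcal/mol in size, the median change of a difference 1.1 kcal/mol; eight in ten differences change by 2.2 kcal/mol or less; of 107 pairs with a lower member in the gas phase, that member is still the lower in the conductor-like model of acetonitrile in 82, the other one in 2, and the call is too close in 23; this pair was itself counted.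

In the case of one more pair from this class, take the difference in the conductor-like model of acetonitrile to be its value in the gas phase: within 2.2 kcal/mol of that value eight times out of ten; the lower member stays the lower in 82 of 107 pairs that can be ranked; the 1.1 kcal/mol of a difference compares with 2.0 kcal/mol for a reaction energy on its own: larger, though not double; agreement between the two settings is counted; the accuracy of the continuum model is a separate matter.

This pair's own difference changes by 2.1 kcal/mol between the two settings, within the rule's 2.2 kcal/mol; the call is too close in the gas phase; in the conductor-like model of acetonitrile the lower reaction energy belongs to the (trimethylsilyl)methyl member.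

How often such an estimate holds was counted on some computed cases of the class; for further cases it may hold less often.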